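In `c1ccc([N+:9](=[CH2:6])[O-:2])cc1.Clc1cccc([C:1]#[CH:8])c1>>Clc1cccc([C:1]2=[CH:8][O:2][N:9](c3ccccc3)[CH2:6]2)c1`, the left partner has a phenyl ring on N9, and N9 also bears O2 and the methylene carbon C6. N9 carries the formal positive charge, O2 carries the formal negative charge, and C6-N9 is drawn double. In the right partner, C1-C8 is a triple bond: C8 bears a hydrogen, and C1 bears a phenyl ring with a chlorine in the meta position.

As drawn, from left to right, this step is a 1,3-dipolar cycloaddition of a nitrone to an alkyne.

Two bonds form, C6-C1 and O2-C8. C6-N9 drops to a single bond and C1-C8 drops to a double bond. The product holds a five-membered ring of C1, C8, O2, N9 and C6, with the chlorophenyl ring on C1 and the phenyl ring on N9.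

From these structures the forecaster reasoned that the phenyl ring on N9 would stabilize the dipole and raise the barrier somewhat. It expected the chlorine to lower the empty orbital of the alkyne a little and so help slightly. The forecaster argued that the alkyne would have to bend its substituents out of line and that N9 would have to pyramidalize. The forecaster thought that both distortions would cost energy. It thought that the aryl ring on C1 would add a further cost next to the new C6-C1 bond. The forecaster reasoned that a pi bond of the alkyne and the pi system of the dipole would give way to two new sigma bonds. It expected an exothermic step for that reason, with one double bond left in conjugation with the aryl ring.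

For the energies that now enter, here the level is ωB97M-V/def2-TZVP//B3LYP-D3(BJ)/def2-SVP in the gas phase, energies are told in electronic energy and a barrier is measured from the separated molecules, save where something else is named. The calculation gives a 10.3 kcal/mol barrier above the separated molecules, in electronic energy at ωB97M-V/def2-TZVP//B3LYP-D3(BJ)/def2-SVP in the gas phase. On the height of this climb, the blind forecast of 22.0 kcal/mol for the barrier in electronic energy above the separated molecules at ωB97M-V/def2-TZVP//B3LYP-D3(BJ)/def2-SVP in the gas phase lies 11.7 kcal/mol over the calculated value.

The first correction leaves an 11.2 kcal/mol barrier above the separated molecules, in electronic energy with zero-point energy at ωB97M-V/def2-TZVP//B3LYP-D3(BJ)/def2-SVP in the gas phase. The enthalpy comes out as an 11.0 kcal/mol barrier above the separated molecules, in enthalpy at ωB97M-V/def2-TZVP//B3LYP-D3(BJ)/def2-SVP in the gas phase.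

The free energy of activation is the difference in Gibbs free energy between the saddle point and the starting molecules, the quantity that enters the rate expression of transition-state theory.

Turning to this quantity, one finds a 23.2 kcal/mol barrier above the separated molecules, in free energy (harmonic, 1 atm) at ωB97M-V/def2-TZVP//B3LYP-D3(BJ)/def2-SVP in the gas phase. At B3LYP-D3(BJ)/def2-SVP in the gas phase, free energy (harmonic, 1 atm) in place of electronic energy raises the barrier, counted from the separated molecules, by 12.9 kcal/mol. Treating the low modes after Grimme yields a 25.1 kcal/mol barrier above the separated molecules, in free energy (low modes after Grimme, 1 atm) at ωB97M-V/def2-TZVP//B3LYP-D3(BJ)/def2-SVP in the gas phase. Moving the harmonic value to the other standard state gives a 21.3 kcal/mol barrier above the separated molecules, in free energy (harmonic, 1 M) at ωB97M-V/def2-TZVP//B3LYP-D3(BJ)/def2-SVP in the gas phase. The same step in the Grimme treatment gives a 23.2 kcal/mol barrier above the separated molecules, in free energy (low modes after Grimme, 1 M) at ωB97M-V/def2-TZVP//B3LYP-D3(BJ)/def2-SVP in the gas phase.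

The path ends in the ring product. The step has a reaction energy of -45.7 kcal/mol between the minima at the two ends of the path, in electronic energy at ωB97M-V/def2-TZVP//B3LYP-D3(BJ)/def2-SVP in the gas phase. The geometry calculation has a reaction energy of -45.5 kcal/mol between the minima at the two ends of the path, in electronic energy at B3LYP-D3(BJ)/def2-SVP in the gas phase. The separated molecules show a reaction energy of -53.4 kcal/mol between the separate, relaxed molecules of the two sides, in electronic energy at ωB97M-V/def2-TZVP//B3LYP-D3(BJ)/def2-SVP in the gas phase. The blind forecast of -40.0 kcal/mol for the reaction energy in electronic energy between the separate, relaxed molecules of the two sides at ωB97M-V/def2-TZVP//B3LYP-D3(BJ)/def2-SVP in the gas phase lies 13.4 kcal/mol over the calculated value.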